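I read the groups off the drawing: `C[S@@:8](=O)[O:1][CH2:6][C:7]#[C:5]c1ccncc1>>C[S@@:8](=O)(=[O:1])[C:5](c1ccncc1)=[C:7]=[CH2:6]`. S8 carries a methyl group, a doubly bonded oxygen and O1. O1 is tied to the methylene carbon C6. C6 sits on the alkyne carbon C7. The other alkyne carbon, C5, carries the pyridine ring. The step drawn here, read from left to right, is a [2,3] rearrangement of a propargyl sulfinate to an allenyl sulfone.

Now I list what has to change. C5-S8 forms and C6-O1 breaks. O1-S8 rises to a double bond. C7-C6 rises to a double bond. C5-C7 drops to a double bond. At the transition state the reacting atoms form a ring of five atoms: S8, O1, C6, C7 and C5.

What should the timing look like from the structures? The forecaster reasoned that the sulfinate would be a good leaving partner. It thought the propargylic position of C6 would help C6-O1 to stretch. The forecaster reasoned that C5-S8 would develop slowly at the internal alkyne carbon C5 with its pyridine ring. It concluded that C6-O1 would be further along than C5-S8 at the transition state. The forecaster pictured a strongly stretched C6-O1 and a C5-S8 that would still be long. It expected the electron-poor ring to lower the barrier by accepting density at C5.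

Now the saddle point. Charges are IAO charges and bond orders are Wiberg bond orders in the IAO basis, at B3LYP-D3(BJ)/def2-SVP. The optimised structure has lengths of 1.95 Å for C5-S8 and 1.59 Å for C6-O1 at the transition state. On the carbon-sulfur distance, the forecast of 2.40 Å for C5-S8 came out 0.45 Å too long. The forecast of 1.98 Å for C6-O1 came out 0.39 Å too long. I keep two end points in mind: a C6-O1 distance of 1.43 Å at the reactant end of the path and a C5-S8 distance of 1.83 Å at the product end of the path.

How far has each bond come? C5-S8 has covered 85% of the way to its product bond order at the transition state. C6-O1 has covered 24% of the way to its product bond order. The blind forecast that C6-O1 would be further along than C5-S8 at the transition state does not hold: at the transition state, C5-S8 is further along than C6-O1. Where does the saddle point lie between the two ends? The two forming and breaking bonds have made 54% of their change in bond order on average at the transition state, and the saddle point is central. The motion across it comes with a single imaginary frequency of 133i cm-1.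

I check the atoms of the new bond. Sulfur shows 1.24 e on S8 at the reactant end of the path and 1.67 e on S8 at the transition state. Its partner shows -0.04 e on C5 at the reactant end of the path and -0.20 e on C5 at the transition state.

How high is the pass? Energies are given in free energy (low modes after Grimme, 1 atm) at ωB97M-V/def2-TZVP//B3LYP-D3(BJ)/def2-SVP in the gas phase, unless something else is named, and a barrier is counted from the reactant at its lowest located minimum. For the climb, the calculation gives a barrier in free energy (low modes after Grimme, 1 atm) above the reactant at its lowest located minimum at ωB97M-V/def2-TZVP//B3LYP-D3(BJ)/def2-SVP in the gas phase that comes to 28.3 kcal/mol. The blind forecast of 27.0 kcal/mol for the barrier in free energy (low modes after Grimme, 1 atm) above the reactant at its lowest located minimum at ωB97M-V/def2-TZVP//B3LYP-D3(BJ)/def2-SVP in the gas phase came out 1.3 kcal/mol too low, which counts as a hit. Where does the step end? It ends at a reaction energy of -10.2 kcal/mol in free energy (low modes after Grimme, 1 atm) between the separate, relaxed molecules of the two sides at ωB97M-V/def2-TZVP//B3LYP-D3(BJ)/def2-SVP in the gas phase.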